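`Cl[c:6]1o[cH:3][cH:2][cH:5]1.O=C1C=CC(=O)[CH:8]=[C:4]1F`

Look at the ring of atoms in which the bonds change: C6, C5, C2 and C3 of the chlorofuran `Clc1ccco1`, and C8 and C4 of the fluorinated quinone `O=C1C=CC(=O)C(F)=C1`. At the saddle point these reacting atoms form a ring of six, and its shape is endo. With labels the whole step is `Cl[c:6]1o[cH:3][cH:2][cH:5]1.O=C1C=CC(=O)[CH:8]=[C:4]1F>>O=C1C=CC(=O)[C@@H:8]2[C@H:3]3O[C@:6](Cl)([CH:5]=[CH:2]3)[C@:4]12F`.

What has to happen? Read it off the drawing. C6-C4 forms and C3-C8 forms, two new bonds between the partners. C6-C5 drops to a single bond, C2-C3 drops to a single bond, C4-C8 drops to a single bond, and C5-C2 rises to a double bond. C6 carries the chlorine and C4 the fluorine, so one new bond joins the two carbons that bear a halogen. The product `O=C1C=CC(=O)[C@:4]2(F)[C@H:8]1[C@@H:3]1[CH:2]=[CH:5][C@@:6]2(Cl)O1` keeps the oxygen as a bridge between C3 and C6.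

Where do the geometries come from? The saddle point and the minima on both sides were optimised at B3LYP-D3(BJ)/def2-SVP, and every other level is a single point on those structures. Now you can ask the questions. How high is the barrier at the geometry's own level? What does each of the other levels give for it?

A word on bookkeeping: energies are given in electronic energy at B3LYP-D3(BJ)/def2-SVP in the gas phase, unless something else is named, and a barrier is counted from the separated molecules. For the climb to this saddle point, with the saddle point and the minima on both sides kept as optimised at B3LYP-D3(BJ)/def2-SVP, the barrier in electronic energy above the separated molecules in the gas phase comes to 15.6 kcal/mol at B3LYP-D3(BJ)/def2-SVP, 26.2 kcal/mol at B3LYP/6-31G(d), 27.2 kcal/mol at B3LYP/def2-SVP, 14.8 kcal/mol at PBE0-D3(BJ)/def2-TZVP and 18.0 kcal/mol at ωB97M-V/def2-TZVP.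

Next, what of the two sides of the step? At the geometry's own level the calculation gives a -4.1 kcal/mol reaction energy in electronic energy between the separate, relaxed molecules of the two sides at B3LYP-D3(BJ)/def2-SVP in the gas phase. Take away the dispersion term from the name of the level, change the basis set too, and you get a 4.7 kcal/mol reaction energy in electronic energy between the separate, relaxed molecules of the two sides at B3LYP/6-31G(d)//B3LYP-D3(BJ)/def2-SVP in the gas phase, and with the original basis set a 6.8 kcal/mol reaction energy in electronic energy between the separate, relaxed molecules of the two sides at B3LYP/def2-SVP//B3LYP-D3(BJ)/def2-SVP in the gas phase. The remaining two levels yield a -8.1 kcal/mol reaction energy in electronic energy between the separate, relaxed molecules of the two sides at PBE0-D3(BJ)/def2-TZVP//B3LYP-D3(BJ)/def2-SVP in the gas phase and a -10.5 kcal/mol reaction energy in electronic energy between the separate, relaxed molecules of the two sides at ωB97M-V/def2-TZVP//B3LYP-D3(BJ)/def2-SVP in the gas phase.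

How does each barrier stand against the geometry's own level? Take them in the same order. You find that going from B3LYP-D3(BJ)/def2-SVP to B3LYP/6-31G(d)//B3LYP-D3(BJ)/def2-SVP, in electronic energy in the gas phase, raises the barrier, counted from the separated molecules, by 10.6 kcal/mol. Likewise, going from B3LYP-D3(BJ)/def2-SVP to B3LYP/def2-SVP//B3LYP-D3(BJ)/def2-SVP, in electronic energy in the gas phase, raises the barrier, counted from the separated molecules, by 11.5 kcal/mol. Then, going from B3LYP-D3(BJ)/def2-SVP to PBE0-D3(BJ)/def2-TZVP//B3LYP-D3(BJ)/def2-SVP, in electronic energy in the gas phase, moves the barrier, counted from the separated molecules, by 0.8 kcal/mol, which counts as about the same. Finally, going from B3LYP-D3(BJ)/def2-SVP to ωB97M-V/def2-TZVP//B3LYP-D3(BJ)/def2-SVP, in electronic energy in the gas phase, raises the barrier, counted from the separated molecules, by 2.4 kcal/mol.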